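Groups on the reacting atoms, read off the drawing: `C1COC(/[CH:9]=[CH:6]/[CH:4]=[CH:7]/COC[CH:8]=[CH2:5])O1>>C1COC([C@@H:9]2[CH2:5][C@@H:8]3COC[C@@H:7]3[CH:4]=[CH:6]2)O1`. As drawn, from left to right, this step is an intramolecular Diels-Alder reaction.

C9 carries a dioxolane ring, attached through its acetal carbon, the carbon between the two ring oxygens. C7 carries a methylene group, and this methylene is joined through an ether oxygen to a second methylene, which is bonded to C8. The tether between C7 and C8 is therefore three atoms long: carbon, oxygen, carbon. C6 and C4 each bear one hydrogen and no other group. C8 bears one hydrogen besides the tether, and C5 is a terminal methylene end with two hydrogens.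

The reactant, `[CH2:5]=[CH:8]COC/[CH:7]=[CH:4]/[CH:6]=[CH:9]/C1OCCO1`, is an open chain with the dioxolane as its one ring. Its diene runs C9, C6, C4, C7, with double bonds at C6-C9 and C7-C4 and a single bond at C4-C6. The dienophile is the terminal alkene C8-C5 at the other end of the tether.

Two bonds form. C7-C8 forms between the two tethered carbons. C9-C5 forms between the carbon carrying the dioxolane and the methylene end. C4-C6 rises to a double bond, while C7-C4, C6-C9 and C8-C5 each drop to a single bond.

The product, `[CH:6]1=[CH:4][C@H:7]2COC[C@H:8]2[CH2:5][C@H:9]1C1OCCO1`, has two new rings: a six-membered carbocycle with its one double bond at C4-C6, and a five-membered ring holding the ether oxygen, the two sharing C7 and C8. C7 and C8 are now ring-fusion carbons with one hydrogen each, C5 is a ring methylene, and C9 is a ring carbon bearing the dioxolane and one hydrogen.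

Both barriers count from the reactant at its lowest located minimum, at B3LYP-D3(BJ)/def2-SVP in the gas phase, with geometries and harmonic frequencies of that level; in this class one molecule passes through the saddle point. Added here is the change in zero-point energy, the energy that a molecule's vibrations keep even at absolute zero. A correction of +0.9 kcal/mol leads from 18.4 kcal/mol in electronic energy to 19.3 kcal/mol with zero-point energy. Over 338 counted reactions of the class: a median of +0.8 kcal/mol, +0.4 kcal/mol to +1.1 kcal/mol for four in five. A margin of 0.4 kcal/mol around the electronic barrier plus 0.8 kcal/mol took in at least four in five of these reactions: keep it for a further reaction. For this reaction the sum is 19.2 kcal/mol, the computed barrier 19.3 kcal/mol: a gap of 0.1 kcal/mol, inside the margin.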